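`CC(C)[C:3]1(N)[O:1][O:5]1`

Three atoms make the ring where everything happens: C3, O1 and O5. I start from `CC(C)[C:3]1(N)[O:1][O:5]1`. C3 carries an isopropyl group and an amino group, and it is bonded to both oxygens. The two oxygens are bonded to each other. That closes a three-membered ring in the reactant as drawn.

Now the product, `CC(C)/[C:3](N)=[O+:1]\[O-:5]`. O1 is still on C3. O5 is still on O1. But O5 is no longer attached to C3. So C3-O5 breaks. That opens the ring. In the drawn product C3-O1 rises to a double bond. O1 takes a formal positive charge, O5 a formal negative one. The oxygen-oxygen bond stays, drawn single on both sides. The isopropyl and amino groups stay where they are. Nothing leaves, nothing arrives. One molecule in, one molecule out.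

At the saddle point the reacting atoms form a ring of three atoms, the same C3, O1 and O5. I commit to that as the step.

Next I need energies, and I need to know what they refer to. The saddle point and the minima on both sides were optimised at B3LYP-D3(BJ)/def2-SVP. Every other level is a single point on those geometries. To fix the convention: what follows is electronic energy at B3LYP-D3(BJ)/def2-SVP in the gas phase wherever nothing else is named, with each barrier counted from the minimum at the reactant end of the path.

What do I want to know? How high is the barrier at the level of the geometries? What does each of the other levels give for it? How does the reaction energy come out at each level? By how much does each level move the barrier?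

Barriers first. For the ring opening the calculation gives a barrier of 26.6 kcal/mol in electronic energy above the minimum at the reactant end of the path at B3LYP-D3(BJ)/def2-SVP in the gas phase. I move on to the neighbouring level, where the calculation gives a barrier of 27.1 kcal/mol in electronic energy above the minimum at the reactant end of the path at B3LYP/def2-SVP//B3LYP-D3(BJ)/def2-SVP in the gas phase. Then comes a barrier of 30.2 kcal/mol in electronic energy above the minimum at the reactant end of the path at M06-2X/def2-TZVP//B3LYP-D3(BJ)/def2-SVP in the gas phase. The fourth level yields a barrier of 27.9 kcal/mol in electronic energy above the minimum at the reactant end of the path at ωB97M-V/def2-TZVP//B3LYP-D3(BJ)/def2-SVP in the gas phase.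

Now the reaction energies, same order. From ring to open form the calculation gives a reaction energy in electronic energy between the minima at the two ends of the path at B3LYP-D3(BJ)/def2-SVP in the gas phase that comes to 14.0 kcal/mol. The next level has a reaction energy in electronic energy between the minima at the two ends of the path at B3LYP/def2-SVP//B3LYP-D3(BJ)/def2-SVP in the gas phase that comes to 14.4 kcal/mol. After that the calculation gives a reaction energy in electronic energy between the minima at the two ends of the path at M06-2X/def2-TZVP//B3LYP-D3(BJ)/def2-SVP in the gas phase that comes to 17.7 kcal/mol. The fourth value is a reaction energy in electronic energy between the minima at the two ends of the path at ωB97M-V/def2-TZVP//B3LYP-D3(BJ)/def2-SVP in the gas phase that comes to 16.9 kcal/mol.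

Only now the shifts of the barrier, same order again. According to the calculation, set against B3LYP-D3(BJ)/def2-SVP, B3LYP/def2-SVP//B3LYP-D3(BJ)/def2-SVP moves the barrier, counted from the minimum at the reactant end of the path, by 0.4 kcal/mol, which counts as about the same, both in electronic energy in the gas phase. On to the next: set against B3LYP-D3(BJ)/def2-SVP, M06-2X/def2-TZVP//B3LYP-D3(BJ)/def2-SVP raises the barrier, counted from the minimum at the reactant end of the path, by 3.6 kcal/mol, both in electronic energy in the gas phase. And for the remaining level, set against B3LYP-D3(BJ)/def2-SVP, ωB97M-V/def2-TZVP//B3LYP-D3(BJ)/def2-SVP raises the barrier, counted from the minimum at the reactant end of the path, by 1.3 kcal/mol, both in electronic energy in the gas phase.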